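`COc1cccc(CC[S@@H+:3][SiH2-:9])c1>>COc1cccc(CC[S:3][SiH3:9])c1`

`Clc1ccc(CC[S@H+:3][SiH2-:9])cc1>>Clc1ccc(CC[S:3][SiH3:9])cc1`

Read from left to right, both reactions drawn here are of one class: each is a shift of a hydrogen from sulfur to silicon in the Lewis adduct of a silylene with a single thiol molecule, the second half of the insertion into the S-H bond, computed in the gas phase.

The reacting end is the same in the 3-methoxyphenyl member and the 4-chlorophenyl member: a sulfur, S3, with a positive formal charge holds the hydrogen H3 and is joined to a silicon, Si9, which has a negative formal charge and two hydrogens of its own. The third bond on sulfur goes to a two-carbon chain, and that chain ends on a benzene ring. The same thing happens in both reactions: H3 crosses from sulfur to the silicon next to it, the Si9-H3 bond forms and the S3-H3 bond breaks. The one change lies on the ring. The 3-methoxyphenyl member has a methoxy group meta to the ring carbon that bears the chain, and the 4-chlorophenyl member has a chlorine atom para to that carbon. Neither group stands on a reacting atom or on an atom next to one: the two chain carbons and the ring lie between it and S3. Each product has no formal charges, with sulfur joined to the chain and to a silicon that carries three hydrogens.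

The kind of energy and the medium stay the same throughout: electronic energy, in the gas phase; gaps of 1.0 kcal/mol or less are left uncalled; for either member a barrier is the height above the reactant at its lowest located minimum; both levels use one set of geometries, optimised at B3LYP-D3(BJ)/def2-SVP.

At M06-2X/def2-TZVP the calculation gives 19.5 kcal/mol for the 3-methoxyphenyl member and 18.2 kcal/mol for the 4-chlorophenyl member, a gap of 1.3 kcal/mol with the 4-chlorophenyl member as the lower.

For the 3-methoxyphenyl member the barrier at ωB97M-V/def2-TZVP is 20.7 kcal/mol, for the 4-chlorophenyl member it is 19.6 kcal/mol: the two lie 1.1 kcal/mol apart, and the 4-chlorophenyl member has the lower barrier.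

The 3-methoxyphenyl member's barrier moves by +1.2 kcal/mol from M06-2X/def2-TZVP to ωB97M-V/def2-TZVP, the 4-chlorophenyl member's by +1.4 kcal/mol; taken as the 4-chlorophenyl member's barrier less the 3-methoxyphenyl member's, the gap is -1.3 kcal/mol at M06-2X/def2-TZVP and -1.1 kcal/mol at ωB97M-V/def2-TZVP, a move of 0.2 kcal/mol.

For the 157 pairs counted in this class, which 136 reactions make up, barriers move by 1.1 kcal/mol in the median, gaps by 0.1 kcal/mol, each taken without its sign; in eight of ten pairs the gap moves by 0.3 kcal/mol at most; the order that is called at M06-2X/def2-TZVP, in 69 pairs, stands at ωB97M-V/def2-TZVP in 64, is turned round in none and is too close to call in 5; the class's count takes in this pair too.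

Turning to a further pair of the class, the gap at M06-2X/def2-TZVP carries over to ωB97M-V/def2-TZVP as it is, within 0.3 kcal/mol in eight cases of ten; a barrier by itself moves by 1.1 kcal/mol in the median, at least twice as far as a gap (0.1 kcal/mol); what is counted is what the change of level does to a pair's gap, not the error of either level.

This pair's gap moves by 0.2 kcal/mol, within the allowance of 0.3 kcal/mol; the order of the two holds, with the 4-chlorophenyl member the lower at M06-2X/def2-TZVP as at ωB97M-V/def2-TZVP.

How often such an estimate holds was counted on some computed cases of the class; for further cases it may hold less often.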